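The bonds to be made and broken can be read from `CC[S:3]C.Fc1ccc([C:7](=[O:1])[O:6][OH:8])cc1>>CC[S@:3](C)=[O:8].Fc1ccc([C:7]([OH:1])=[O:6])cc1`: S3-O8 and H8-O1 form, O8-H8 and O8-O6 break.

S3 carries an ethyl and a methyl group and has no bond to oxygen on the left side. O8 is the outer oxygen of the peroxy group, bonded to O6 and to H8. On the right side O8 stands on S3, and the former H8 stands on O1, the oxygen drawn double to C7 in the peracid. C7-O1 drops to a single bond and O6-C7 rises to a double bond. No label stands on the ring with the fluorine, and none of its bonds changes in the drawing.

The step drawn here, read from left to right, is an oxidation of a sulfide or thiophene at sulfur by a peracid.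

The saddle point and the minima on both sides were optimised at B3LYP-D3(BJ)/def2-SVP, and each further level named here is a single point on those structures. How high is the barrier at the level of the optimisation, and what energy separates the two sides? The level is B3LYP-D3(BJ)/def2-SVP in the gas phase and the energies are given in electronic energy, unless something else is named; a barrier is counted from the separated molecules. For this step the calculation finds a barrier in electronic energy above the separated molecules at B3LYP-D3(BJ)/def2-SVP in the gas phase that comes to 2.7 kcal/mol. Between the two sides lies a -32.0 kcal/mol reaction energy in electronic energy between the separate, relaxed molecules of the two sides at B3LYP-D3(BJ)/def2-SVP in the gas phase.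

What comes out when the basis set is exchanged and the functional is kept? On those geometries the step has a barrier in electronic energy above the separated molecules at B3LYP-D3(BJ)/6-31G(d)//B3LYP-D3(BJ)/def2-SVP in the gas phase that comes to 3.2 kcal/mol. Beside it stands a -31.9 kcal/mol reaction energy in electronic energy between the separate, relaxed molecules of the two sides at B3LYP-D3(BJ)/6-31G(d)//B3LYP-D3(BJ)/def2-SVP in the gas phase. Set against B3LYP-D3(BJ)/def2-SVP, B3LYP-D3(BJ)/6-31G(d)//B3LYP-D3(BJ)/def2-SVP moves the barrier, counted from the separated molecules, by 0.5 kcal/mol, which counts as about the same, both in electronic energy in the gas phase.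

What does a second functional make of the same saddle point, starting with M06-2X/6-311+G(d,p)? Here the step has a barrier in electronic energy above the separated molecules at M06-2X/6-311+G(d,p)//B3LYP-D3(BJ)/def2-SVP in the gas phase that comes to 14.4 kcal/mol. The two sides are separated by a -35.0 kcal/mol reaction energy in electronic energy between the separate, relaxed molecules of the two sides at M06-2X/6-311+G(d,p)//B3LYP-D3(BJ)/def2-SVP in the gas phase. Set against B3LYP-D3(BJ)/def2-SVP, M06-2X/6-311+G(d,p)//B3LYP-D3(BJ)/def2-SVP raises the barrier, counted from the separated molecules, by 11.7 kcal/mol, both in electronic energy in the gas phase.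

And with the basis set of M06-2X/def2-TZVP in its place? On the same geometries the step now comes out with a barrier in electronic energy above the separated molecules at M06-2X/def2-TZVP//B3LYP-D3(BJ)/def2-SVP in the gas phase that comes to 16.6 kcal/mol. For the two sides the calculation has a -45.2 kcal/mol reaction energy in electronic energy between the separate, relaxed molecules of the two sides at M06-2X/def2-TZVP//B3LYP-D3(BJ)/def2-SVP in the gas phase. Set against B3LYP-D3(BJ)/def2-SVP, M06-2X/def2-TZVP//B3LYP-D3(BJ)/def2-SVP raises the barrier, counted from the separated molecules, by 13.9 kcal/mol, both in electronic energy in the gas phase.

One functional remains: what does ωB97X-D/6-311+G(d,p) give for the transfer of the oxygen O8 to S3? On those geometries it yields a barrier in electronic energy above the separated molecules at ωB97X-D/6-311+G(d,p)//B3LYP-D3(BJ)/def2-SVP in the gas phase that comes to 10.9 kcal/mol. The two sides stand apart by a -35.5 kcal/mol reaction energy in electronic energy between the separate, relaxed molecules of the two sides at ωB97X-D/6-311+G(d,p)//B3LYP-D3(BJ)/def2-SVP in the gas phase. Set against B3LYP-D3(BJ)/def2-SVP, ωB97X-D/6-311+G(d,p)//B3LYP-D3(BJ)/def2-SVP raises the barrier, counted from the separated molecules, by 8.2 kcal/mol, both in electronic energy in the gas phase. M06-2X/def2-TZVP puts the barriers of this class too high, and here B3LYP-D3(BJ)/def2-SVP happens to be the better guide: in the gas phase it gives this step an electronic barrier of 2.7 kcal/mol above the separated molecules.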